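What has to be known at the outset is which atoms make up the ring in which the bonds change, and the structures can say: `C[CH:3]=[N+:8]=[N-:9].C/[CH:2]=[CH:7]/[N+](=O)[O-]>>C[C@@H:3]1[N:8]=[N:9][C@@H:7]([N+](=O)[O-])[C@@H:2]1C`. At the saddle point the reacting atoms form a ring of five atoms: C3, N8, N9, C7 and C2. The step drawn here, read from left to right, is a 1,3-dipolar cycloaddition of a diazo compound to an alkene.

Now read the two sides atom by atom. C3 is the diazo carbon and carries a methyl group; N8 is bonded to it, and N9 is the terminal nitrogen. In the other molecule C2 carries a methyl group and C7 carries the nitro group. Two bonds form: C3-C2 and N9-C7. C3-N8 drops to a single bond, and C2-C7 drops to a single bond.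

The drawing holds no energy, so a sceptic asks where the structures of the path come from. The saddle point and the minima on both sides were optimised at B3LYP-D3(BJ)/def2-SVP in the gas phase, and each further level below is a single point on those structures. How high is the climb, and what separates the two sides? Energies are given in electronic energy at B3LYP-D3(BJ)/def2-SVP in the gas phase and a barrier is counted from the separated molecules, unless something else is named. The climb to the saddle point comes out as a 5.0 kcal/mol barrier in electronic energy above the separated molecules at B3LYP-D3(BJ)/def2-SVP in the gas phase. Between the two sides, the calculation finds a -30.9 kcal/mol reaction energy in electronic energy between the separate, relaxed molecules of the two sides at B3LYP-D3(BJ)/def2-SVP in the gas phase.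

Is that barrier tied to the choice of level? The next level to test leaves out the dispersion term. Its single point returns a 13.0 kcal/mol barrier in electronic energy above the separated molecules at B3LYP/def2-SVP//B3LYP-D3(BJ)/def2-SVP in the gas phase. For the two sides, the same structures yield a -23.4 kcal/mol reaction energy in electronic energy between the separate, relaxed molecules of the two sides at B3LYP/def2-SVP//B3LYP-D3(BJ)/def2-SVP in the gas phase. What does the dispersion term do to the barrier? At B3LYP-D3(BJ)/def2-SVP, in electronic energy, the D3(BJ) dispersion term lowers the barrier, counted from the separated molecules, by 8.0 kcal/mol.

A further level remains, with another functional and another basis set. What does it say of this saddle point? Its single point returns a 6.1 kcal/mol barrier in electronic energy above the separated molecules at PBE0-D3(BJ)/def2-TZVP//B3LYP-D3(BJ)/def2-SVP in the gas phase. And of the two sides? There the answer is a -36.1 kcal/mol reaction energy in electronic energy between the separate, relaxed molecules of the two sides at PBE0-D3(BJ)/def2-TZVP//B3LYP-D3(BJ)/def2-SVP in the gas phase.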